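The hydrogen member: `[CH:8]#[N+:6][O-:2].N#CC[N:1]=[CH2:5]>>N#CC[N:1]1[CH:8]=[N:6][O:2][CH2:5]1`

The vinyl member: `C=C[C:8]#[N+:6][O-:2].N#CC[N:1]=[CH2:5]>>C=C[C:8]1=[N:6][O:2][CH2:5][N:1]1CC#N`

The two reactions shown share their class: either one, taken from left to right as drawn, is a 1,3-dipolar cycloaddition of a nitrile oxide to an imine.

One change separates the two: C8 carries a hydrogen atom in the hydrogen member and a vinyl group in the vinyl member. Left-hand side, both members: two separate molecules. One is the nitrile oxide, a chain of C8, N6 and O2 with a triple bond between C8 and N6, a positive charge on N6 and a negative charge on O2. The other is the imine, with a double bond between N1 and the methylene carbon C5, and a cyanomethyl group on N1. Right-hand side, both members: one molecule, a five-membered ring running N1, C8, N6, O2, C5 and back to N1, with no formal charges left. Two bonds are new there, C8-N1 and O2-C5. No bond is lost outright. C8-N6, triple on the left-hand side, is double on the right-hand side, and N1-C5 drops to a single bond. Note for later: the changed group sits directly on C8, an atom whose bonds change, on both sides. On the left-hand side that is the triple-bonded end of the nitrile oxide; on the right-hand side it is the ring carbon between N1 and N6.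

The four numbers rest on the structures optimised in the gas phase; a difference of 1.0 kcal/mol or less is too close to call; above that, the lower reaction energy is the more negative or less positive one; the four reaction energies are electronic energies, computed at B3LYP-D3(BJ)/def2-SVP; a reaction energy is, for both members, the difference between the separate, relaxed molecules of the two sides, left-hand side subtracted from right-hand side.

The hydrogen member has a reaction energy of -40.0 kcal/mol in the gas phase, the vinyl member one of -37.2 kcal/mol: the hydrogen member is lower in reaction energy by 2.8 kcal/mol.

In a conductor-like polarizable continuum model of acetonitrile the hydrogen member shows a reaction energy of -40.4 kcal/mol, the vinyl member one of -37.9 kcal/mol: the hydrogen member is lower in reaction energy by 2.5 kcal/mol.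

The difference, the vinyl member's reaction energy less the hydrogen member's, is what a formal exchange would cost or give: the vinyl member's reaction forwards together with the hydrogen member's backwards.

On going from the gas phase to the conductor-like model of acetonitrile the reaction energy of the hydrogen member shifts by -0.4 kcal/mol, the one of the vinyl member by -0.7 kcal/mol: the difference goes from +2.8 kcal/mol to +2.5 kcal/mol, a change of 0.3 kcal/mol.

For this class the count runs over 79 pairs, which draw on 66 reactions: by size, reaction energies shift by 0.7 kcal/mol in the median and differences change by 0.8 kcal/mol; eight in ten differences change by no more than 1.4 kcal/mol; for the 66 pairs that can be ranked in the gas phase, the ranking in the conductor-like model of acetonitrile is the same in 65, reversed in none and too close to call in 1; that count includes this pair.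

Looking ahead to the next pair of this class, carry the difference in the gas phase over unchanged; eight times out of ten the difference in the conductor-like model of acetonitrile lies within 1.4 kcal/mol of that; of the 66 ranked pairs the ranking survives in 65; single reaction energies are shifted no more than differences in this class: 0.7 kcal/mol against 0.8 kcal/mol in the median; the 1.4 kcal/mol reflects how the differences scatter, not how accurate the continuum model is.

In this pair the difference changes by 0.3 kcal/mol, within the rule's 1.4 kcal/mol; and the hydrogen member keeps the lower reaction energy from the gas phase to the conductor-like model of acetonitrile.

How often such an estimate holds was counted on some computed cases of the class; for further cases it may hold less often.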